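Start with the bonds that have to be made and broken, and read their labels off the reaction as drawn: `CC(C)[C@@H:8]1[C:4](=O)[CH:7]=[C:2]1Cl>>CC(C)/[CH:8]=[C:2](/Cl)[CH:7]=[C:4]=O`. C4-C8 breaks. C2-C8 rises to a double bond, C4-C7 rises to a double bond, and C7-C2 drops to a single bond. Nothing new is joined: every pair of atoms in the open chain of the product is already bonded in the four-membered ring of the reactant. The chlorine stays on C2, the isopropyl group on C8 and the oxygen on C4. As drawn, from left to right, this step is an electrocyclic ring opening of a cyclobutenone to a vinylketene.

Now you have the structures in front of you, and two questions are open. How high is the barrier? And how far does that number differ from level to level? The saddle point and the minima on both sides were optimised at B3LYP-D3(BJ)/def2-SVP in the gas phase, and every other level you meet here is a single point on those geometries. Energies are given in electronic energy at B3LYP-D3(BJ)/def2-SVP in the gas phase, unless something else is named, and a barrier is counted from the reactant at its lowest located minimum.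

What does the geometry's own level give? The calculation finds a barrier of 27.0 kcal/mol in electronic energy above the reactant at its lowest located minimum at B3LYP-D3(BJ)/def2-SVP in the gas phase. Now the single points, one name after another. The first of them yields a barrier of 26.2 kcal/mol in electronic energy above the reactant at its lowest located minimum at B3LYP/6-31G(d)//B3LYP-D3(BJ)/def2-SVP in the gas phase. The second brings a barrier of 26.4 kcal/mol in electronic energy above the reactant at its lowest located minimum at B3LYP-D3(BJ)/6-31G(d)//B3LYP-D3(BJ)/def2-SVP in the gas phase. With the third you read a barrier of 25.0 kcal/mol in electronic energy above the reactant at its lowest located minimum at B3LYP-D3(BJ)/def2-TZVP//B3LYP-D3(BJ)/def2-SVP in the gas phase. Two other names remain. The fourth single point brings a barrier of 30.8 kcal/mol in electronic energy above the reactant at its lowest located minimum at M06-2X/6-31G(d)//B3LYP-D3(BJ)/def2-SVP in the gas phase. The fifth yields a barrier of 31.1 kcal/mol in electronic energy above the reactant at its lowest located minimum at ωB97X-D/6-311+G(d,p)//B3LYP-D3(BJ)/def2-SVP in the gas phase.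

And the two sides of the step? The geometry's own level comes first, with a reaction energy in electronic energy between the separate, relaxed molecules of the two sides at B3LYP-D3(BJ)/def2-SVP in the gas phase that comes to -1.9 kcal/mol. From the first single point you get a reaction energy in electronic energy between the separate, relaxed molecules of the two sides at B3LYP/6-31G(d)//B3LYP-D3(BJ)/def2-SVP in the gas phase that comes to -1.9 kcal/mol. The second brings a reaction energy in electronic energy between the separate, relaxed molecules of the two sides at B3LYP-D3(BJ)/6-31G(d)//B3LYP-D3(BJ)/def2-SVP in the gas phase that comes to -0.7 kcal/mol. With the third you have a reaction energy in electronic energy between the separate, relaxed molecules of the two sides at B3LYP-D3(BJ)/def2-TZVP//B3LYP-D3(BJ)/def2-SVP in the gas phase that comes to -4.9 kcal/mol. The fourth yields a reaction energy in electronic energy between the separate, relaxed molecules of the two sides at M06-2X/6-31G(d)//B3LYP-D3(BJ)/def2-SVP in the gas phase that comes to 1.5 kcal/mol. The fifth leaves you with a reaction energy in electronic energy between the separate, relaxed molecules of the two sides at ωB97X-D/6-311+G(d,p)//B3LYP-D3(BJ)/def2-SVP in the gas phase that comes to 1.5 kcal/mol.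

Now set each barrier against the geometry's own level, in the same order as before. Start with the first single point: in electronic energy in the gas phase, the change from B3LYP-D3(BJ)/def2-SVP to B3LYP/6-31G(d)//B3LYP-D3(BJ)/def2-SVP moves the barrier, counted from the reactant at its lowest located minimum, by 0.8 kcal/mol, which counts as about the same. For the second, in electronic energy in the gas phase, the change from B3LYP-D3(BJ)/def2-SVP to B3LYP-D3(BJ)/6-31G(d)//B3LYP-D3(BJ)/def2-SVP moves the barrier, counted from the reactant at its lowest located minimum, by 0.6 kcal/mol, which counts as about the same. For the third, in electronic energy in the gas phase, the change from B3LYP-D3(BJ)/def2-SVP to B3LYP-D3(BJ)/def2-TZVP//B3LYP-D3(BJ)/def2-SVP lowers the barrier, counted from the reactant at its lowest located minimum, by 2.0 kcal/mol. The fourth comes next: in electronic energy in the gas phase, the change from B3LYP-D3(BJ)/def2-SVP to M06-2X/6-31G(d)//B3LYP-D3(BJ)/def2-SVP raises the barrier, counted from the reactant at its lowest located minimum, by 3.8 kcal/mol. Turning to the fifth, in electronic energy in the gas phase, the change from B3LYP-D3(BJ)/def2-SVP to ωB97X-D/6-311+G(d,p)//B3LYP-D3(BJ)/def2-SVP raises the barrier, counted from the reactant at its lowest located minimum, by 4.1 kcal/mol.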